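`Clc1ccc(/[CH:4]=[S+:8]/[O-:9])cc1.C1CC1[C:1]#[CH:5]`

The ring in which the bonds change has five atoms, C4, S8, O9, C5 and C1, and the reaction as drawn carries their labels: `Clc1ccc(/[CH:4]=[S+:8]/[O-:9])cc1.C1CC1[C:1]#[CH:5]>>Clc1ccc([C@@H:4]2[S:8][O:9][CH:5]=[C:1]2C2CC2)cc1`. Three of these atoms belong to one molecule, `Clc1ccc(/[CH:4]=[S+:8]/[O-:9])cc1`. In it C4 is doubly bonded to S8, and S8 is singly bonded to O9; the drawing gives S8 a formal positive charge and O9 a formal negative charge. C4 bears one hydrogen and a benzene ring with a chlorine para to the point of attachment, and this aryl group is drawn trans to O9 across the double bond. The other two atoms belong to a terminal alkyne, `C1CC1[C:1]#[CH:5]`. Its triple bond joins C1 and C5; C1 bears a cyclopropyl group and C5 bears a hydrogen.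

The two molecules become joined at both ends of each reacting unit. The new bond C4-C1 forms between the carbon of the sulfur compound and the substituted alkyne carbon. The new bond O9-C5 forms between the oxygen and the terminal alkyne carbon. C4-S8 drops to a single bond, and C1-C5 drops to a double bond. S8 and O9 are still joined in the drawn product, and neither carries a formal charge there.

That product is `Clc1ccc([C@@H:4]2[S:8][O:9][CH:5]=[C:1]2C2CC2)cc1`, a five-membered ring that runs from C4 through S8, O9, C5 and C1 back to C4. The chlorophenyl group stays on C4, which keeps its hydrogen and is now a saturated stereocentre, drawn with one configuration. The cyclopropyl group stays on C1, and C5 keeps its hydrogen; these two carbons are the ends of the ring's double bond. S8 stands between C4 and O9 and bears no substituent.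

As drawn, this reaction is a 1,3-dipolar cycloaddition of a sulfine (a thiocarbonyl oxide) to an alkyne; a card of that class is counted over 49 such reactions that we have computed ourselves, each with a path that joins its two ends; all of them are computed here along the path that bonds the substituted carbon of the alkyne to the carbon end of the dipole, and vary in the group trans to the oxygen on the thiocarbonyl S-oxide's hydrogen-bearing carbon and in the group on the triple bond; this reaction, of which the same holds, is not among them. A barrier counts from the separated molecules; all energies are electronic, at ωB97M-V/def2-TZVP//B3LYP-D3(BJ)/def2-SVP in the gas phase. The card's median barrier, 16.8 kcal/mol, serves as the estimate for this reaction; eight of ten of the card's barriers lie between 14.8 kcal/mol and 23.4 kcal/mol. How far such an estimate carries, the members show: left out in turn and given the median of the others, they are missed by 2.6 kcal/mol on the mean; for 53% of them the estimate lies within two kcal/mol. This reaction's barrier from the calculation itself is 20.0 kcal/mol. This barrier lies inside the span in which eight of ten of the card's barriers lie. The estimate is 3.2 kcal/mol too low; this miss is larger than the card's mean error, 2.6 kcal/mol. At the saddle point, for C4-C1 the card's middle eight tenths run from 2.29 Å to 2.43 Å; the median of all, 2.35 Å, is the estimate; the calculated length, 2.27 Å, lies 0.08 Å from it; for O9-C5 the card's middle eight tenths run from 1.92 Å to 2.09 Å; the median of all, 2.02 Å, is the estimate; the calculated length, 2.07 Å, lies 0.05 Å from it. Which of the two forming bonds is the longer, the estimate has right: C4-C1. As judged by how far its bonds have changed, the saddle point is early.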